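Question: for the step `CC(C)O[C@H:7]1[CH2:6][C@@H:4]2[CH:9]=[CH:11][C@H:8]1[CH:10]=[CH:2]2>>CC(C)O[CH:7]=[CH2:6].[cH:4]1[cH:9][cH:11][cH:8][cH:10][cH:2]1`, how high is the barrier, and how far does that number differ from one level of theory to another?

Answer: two bonds have to break, C4-C6 and C8-C7, and the drawing marks no new bond between atoms that were apart. C4 and C8 are the two bridgehead carbons of the reactant, and three bridges join them: C9 and C11, C2 and C10, C6 and C7. The isopropoxy group stands on C7. Breaking both bonds frees the bridge of C6 and C7 as the alkene `[CH2:6]=[CH:7]OC(C)C`, in which C7-C6 rises to a double bond. The six carbons C4, C9, C11, C8, C10 and C2 stay as a ring and come out as the arene `c1ccccc1`. As drawn, from left to right, this step is a retro-Diels-Alder loss of an alkene from a bicyclooctadiene to an arene.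

How high does the saddle point stand above the reactant? What energy separates the two sides? And what do these numbers become when the structures stay and the level of theory changes? The saddle point and the minima on both sides were optimised at B3LYP-D3(BJ)/def2-SVP in the gas phase, and each other level here is a single point on those structures.

Unless something else is named, an energy here is an electronic energy at B3LYP-D3(BJ)/def2-SVP in the gas phase and a barrier is counted from the reactant at its lowest located minimum. The calculation gives the step a 27.2 kcal/mol barrier in electronic energy above the reactant at its lowest located minimum at B3LYP-D3(BJ)/def2-SVP in the gas phase. Between the two sides of the step lies a -9.4 kcal/mol reaction energy in electronic energy between the separate, relaxed molecules of the two sides at B3LYP-D3(BJ)/def2-SVP in the gas phase.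

Next comes B3LYP/6-31G(d), whose name differs from that of the geometry's own level in the basis set and in the dispersion term. A single point there yields a 28.6 kcal/mol barrier in electronic energy above the reactant at its lowest located minimum at B3LYP/6-31G(d)//B3LYP-D3(BJ)/def2-SVP in the gas phase. For the two sides it yields a -17.3 kcal/mol reaction energy in electronic energy between the separate, relaxed molecules of the two sides at B3LYP/6-31G(d)//B3LYP-D3(BJ)/def2-SVP in the gas phase. Set against B3LYP-D3(BJ)/def2-SVP, B3LYP/6-31G(d)//B3LYP-D3(BJ)/def2-SVP raises the barrier, counted from the reactant at its lowest located minimum, by 1.4 kcal/mol; both barriers are in electronic energy in the gas phase.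

The remaining level, PBE0-D3(BJ)/def2-SVP, keeps the basis set and the dispersion term of the geometry's own level and names another functional. On the same structures the step has a 33.0 kcal/mol barrier in electronic energy above the reactant at its lowest located minimum at PBE0-D3(BJ)/def2-SVP//B3LYP-D3(BJ)/def2-SVP in the gas phase. The two sides are separated by a 0.1 kcal/mol reaction energy in electronic energy between the separate, relaxed molecules of the two sides at PBE0-D3(BJ)/def2-SVP//B3LYP-D3(BJ)/def2-SVP in the gas phase. Set against B3LYP-D3(BJ)/def2-SVP, PBE0-D3(BJ)/def2-SVP//B3LYP-D3(BJ)/def2-SVP raises the barrier, counted from the reactant at its lowest located minimum, by 5.8 kcal/mol; both barriers are in electronic energy in the gas phase. Outside that comparison, ωB97M-V/def2-TZVP, which benchmarks usually find more accurate, gives this step a barrier of 35.3 kcal/mol and a reaction energy of -4.3 kcal/mol on the same geometries. In electronic energy the step is therefore downhill, not uphill.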